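The step is `CO[C:3]1=[CH:4][C@@H:8](CC#N)[C:5]1=O>>CO[C:3](/[CH:4]=[CH:8]/CC#N)=[C:5]=O`. In the reactant four carbons form a ring: C3, C4, C8 and C5. C3 carries a methoxy group and is joined by the ring double bond to C4, which bears one hydrogen. C8 carries one hydrogen and a cyanomethyl group; it is the saturated ring carbon and the stereocentre of the molecule. C5 is the carbonyl carbon, bonded to both C3 and C8, so the ring is a cyclobutenone with the methoxy group on the alkene carbon next to the carbonyl. The cyano group stands at the end of the side chain, separated from C8 by a methylene carbon. The product as drawn holds no ring. Comparing the two sides, C5-C8 is the ring bond that is absent on the right, so C5-C8 breaks and the ring opens. C5 keeps its oxygen and its link to C3, and C5-C3 rises to a double bond. C3, C5 and the oxygen make up a ketene unit, and the methoxy group stays on C3. At the other end of the chain, C3-C4 drops to a single bond and C4-C8 rises to a double bond. C8 thus becomes an alkene carbon with one hydrogen and the cyanomethyl group, and its stereocentre is gone. The product is drawn with C3 and the cyanomethyl group on opposite sides of the C4-C8 double bond. This set of changes, one ring sigma bond lost and the ring double bond moved along the chain, is an electrocyclic ring opening that turns a cyclobutenone into a vinylketene. A single saddle point connects the ring with the open chain. Energies are electronic, at B3LYP-D3(BJ)/def2-SVP; the barrier is counted from the minimum at the reactant end of the path; each number in a solvent rests on single points at the gas-phase geometries and is set against the gas phase; 0.5 kcal/mol or less counts as about the same. The calculation gives the ring opening a barrier of 29.5 kcal/mol in the gas phase. The conductor-like model raises the barrier by 1.2 kcal/mol in acetonitrile and raises it by 0.6 kcal/mol in toluene. SMD raises the barrier by 1.6 kcal/mol in acetonitrile and raises it by 0.9 kcal/mol in toluene. For each solvent the two continuum models, the conductor-like one and SMD, give barriers within 0.5 kcal/mol of each other. Charges are IAO charges. The labelled atoms are the ring carbons C3, C4, C5 and C8 as drawn, where C5-C8 breaks, C5-C3 and C4-C8 rise to double bonds, and C3-C4 drops to a single bond. At the transition state the labelled atoms bear about as much charge, signs aside, as at the reactant end of the path. Take 100 steps computed alike whose labelled atoms bear about as much charge, signs aside, at the transition state: acetonitrile in the conductor-like model lowers the barrier in 48 of them, leaves it about the same in 35 and raises it in 17; this step is among the 17 with the higher barrier; in SMD acetonitrile raises this step's barrier.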